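`O=[c:8]1[o:2][c:5](-c2ccc(-c3cc(F)cc(F)c3)o2)[n:9][s:4]1>>O=[C:8]=[O:2].Fc1cc(F)cc(-c2ccc([C:5]#[N+:9][S-:4])o2)c1`

`CCOc1ccc(-[c:5]2[n:9][s:4][c:8](=O)[o:2]2)o1>>CCOc1ccc([C:5]#[N+:9][S-:4])o1.O=[C:8]=[O:2]`

The two reactions shown share their class: either one, taken from left to right as drawn, is a loss of carbon dioxide from a 1,3,4-oxathiazol-2-one to a nitrile sulfide.

The 3,5-difluorophenyl member and the ethoxy member both start from the same five-membered ring with a carbonyl group in it, and both carry a furan on that ring. In each, the left-hand side is one molecule and the right-hand side is two. Going round the ring, C8 carries the carbonyl oxygen and is bonded to O2 and S4. O2 is bonded to C5, S4 to N9, and C5 and N9 are joined by a double bond. C5 holds the furan. On the right-hand side stand carbon dioxide, made of C8, O2 and the carbonyl oxygen, and a chain in which a furan carbon carries C5, then N9, then S4 at the open end. Two ring bonds are gone, C5-O2 and S4-C8. No new bond joins two atoms that were apart. C8-O2 rises to a double bond. C5-N9 is drawn as a triple bond on the right-hand side, where N9 carries a formal plus charge and S4 a formal minus charge.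

The one group changed is the substituent on the furan: a 3,5-difluorophenyl group in one member, an ethoxy group in the other. On both sides of each reaction it sits on the furan carbon across the ring oxygen from the carbon that holds C5. It stands on no atom whose bonds change and next to none: it is further off, with the furan in between.

The four numbers rest on the structures optimised in the gas phase; what is compared throughout is the electronic reaction energy at B3LYP-D3(BJ)/def2-SVP; for both members the reaction energy is taken between the separate, relaxed molecules of the two sides, right-hand side less left-hand side; lower means further towards the negative; at 1.0 kcal/mol or less apart, two reaction energies are too close to call.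

In the gas phase, 13.3 kcal/mol is computed as the reaction energy of the 3,5-difluorophenyl member, 13.4 kcal/mol as that of the ethoxy member: a difference of 0.1 kcal/mol, too close to call.

The 3,5-difluorophenyl member has a reaction energy of 12.4 kcal/mol in a conductor-like polarizable continuum model of acetonitrile, the ethoxy member one of 10.9 kcal/mol: the ethoxy member is lower in reaction energy by 1.5 kcal/mol.

The ethoxy member's reaction energy less the 3,5-difluorophenyl member's equals the energy of an exchange on paper, in which the ethoxy member's reaction runs forwards and the 3,5-difluorophenyl member's backwards.

From the gas phase to the conductor-like model of acetonitrile, -0.9 kcal/mol is the shift of the 3,5-difluorophenyl member's reaction energy and -2.5 kcal/mol that of the ethoxy member's; the difference between the two changes by 1.6 kcal/mol, from +0.1 kcal/mol to -1.5 kcal/mol.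

The count for this class covers 189 pairs built from 157 reactions: this change of medium shifts a reaction energy by 2.4 kcal/mol and the difference within a pair by 0.3 kcal/mol, median sizes; in eight pairs out of ten the difference changes by at most 0.8 kcal/mol; of 50 pairs with a lower member in the gas phase, that member is still the lower in the conductor-like model of acetonitrile in 33, the other one in none, and the call is too close in 17; this pair was itself counted.

In the case of one more pair from this class, no correction is applied: the difference in the gas phase is taken over in the conductor-like model of acetonitrile, and eight times out of ten that misses by 0.8 kcal/mol or less; the ranking is kept in 33 of 50 ranked pairs; one reaction energy alone shifts by 2.4 kcal/mol in the median, at least double the 0.3 kcal/mol of a difference; what is measured is the change of medium, not the error of the continuum model.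

This pair: a change of 1.6 kcal/mol in the difference, outside the 0.8 kcal/mol that covers eight pairs in ten; the call is too close in the gas phase; in the conductor-like model of acetonitrile the lower reaction energy belongs to the ethoxy member.

How often such an estimate holds was counted on some computed cases of the class; for further cases it may hold less often.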